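In `C/[CH:7]=[CH:2]/[CH:3]=[CH:9]/CO.CCOC(=O)[C:4]#[CH:6]>>CCOC(=O)[C:4]1=[CH:6][C@@H:7](C)[CH:2]=[CH:3][C@H:9]1CO`, a methyl group sits on C7 and a hydroxymethyl group on C9, the two ends of the four-carbon chain C7, C2, C3, C9. In the other partner the ester group sits on C4, one end of the triple bond, and C6 carries only hydrogen. C7-C6 and C9-C4 are the two new bonds, and they close a ring of six carbons. In that ring C2-C3 rises to a double bond, while C7-C2 and C3-C9 each drop to a single bond. The triple bond C6-C4 is drawn double in the product, with the ester group still on C4. The carbon with the ester group ends up next to the carbon with the hydroxymethyl group.

As drawn, from left to right, this step is a Diels-Alder reaction with an alkyne as the dienophile.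

Turning an acyl group about its bond to the alkyne carbon can give more than one saddle point, and only one of them is given here, so its barrier is not shown to be the lowest; in a check of twelve reactions of ester and ketone alkynes (b3lyp-d3bj with def2-svp, three starts each, one group turned) two or three were found, the next about as high as the lowest on ten.

From the structures one would expect the ester group to lower the empty orbital of the alkyne and to ease its reaction with the alkyl-substituted diene. The forecaster reasoned that the stiffer alkyne must bend its carbons to reach the transition state, and that this would push the barrier up. It expected the diene to need a rotation into the s-cis arrangement. The forecaster thought the methyl and hydroxymethyl groups too small to add much cost. For the overall change, two pi bonds would become two sigma bonds. A reaction energy more negative than with an alkene partner was expected.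

How high is the climb? In what comes next, unless something else is named, barriers are counted from the separated molecules and given in electronic energy, in the gas phase, at ωB97M-V/def2-TZVP//B3LYP-D3(BJ)/def2-SVP. The calculation puts the step at a 14.1 kcal/mol barrier at ωB97M-V/def2-TZVP//B3LYP-D3(BJ)/def2-SVP in the gas phase, in electronic energy, above the separated molecules. The blind forecast of 21.0 kcal/mol for the barrier in electronic energy above the separated molecules at ωB97M-V/def2-TZVP//B3LYP-D3(BJ)/def2-SVP in the gas phase was 6.9 kcal/mol too high.

That count begins with the partners apart. They also form a complex, and this minimum at the reactant end of the path is a starting point of its own. From there the step shows an 18.5 kcal/mol barrier at ωB97M-V/def2-TZVP//B3LYP-D3(BJ)/def2-SVP in the gas phase, in electronic energy, above the complex of the two partners. Counted from the complex of the two partners the barrier in electronic energy at B3LYP-D3(BJ)/def2-SVP in the gas phase is 8.1 kcal/mol higher than counted from the separated molecules. The depth of the complex is no sharp number here: in a double-zeta basis close partners borrow each other's basis functions, and that lowers both the complex and the transition state by a few kcal/mol against the separated molecules.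

The second thing that can vary is the level of theory, with the geometries left as they are. What does each level give for the same saddle point? The barrier in electronic energy above the separated molecules in the gas phase, always with the saddle point and the minima on both sides as optimised at B3LYP-D3(BJ)/def2-SVP, comes to 6.2 kcal/mol at B3LYP-D3(BJ)/def2-SVP, 8.6 kcal/mol at PBE0-D3(BJ)/def2-TZVP, 14.0 kcal/mol at ωB97X-D/6-311+G(d,p) and 14.1 kcal/mol at ωB97M-V/def2-TZVP. Two of these values can be set against the one from the level that supplied the geometries. From B3LYP-D3(BJ)/def2-SVP to PBE0-D3(BJ)/def2-TZVP//B3LYP-D3(BJ)/def2-SVP the barrier, counted from the separated molecules, rises by 2.4 kcal/mol; both barriers are in electronic energy in the gas phase. From B3LYP-D3(BJ)/def2-SVP to ωB97X-D/6-311+G(d,p)//B3LYP-D3(BJ)/def2-SVP the barrier, counted from the separated molecules, rises by 7.8 kcal/mol; both barriers are in electronic energy in the gas phase.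

Where does the step lead? Its end point is the ring `CCOC(=O)C1=C[C@@H](C)C=C[C@H]1CO`. The path spans a -64.8 kcal/mol reaction energy at ωB97M-V/def2-TZVP//B3LYP-D3(BJ)/def2-SVP in the gas phase, in electronic energy, between the minima at the two ends of the path. The geometry's own level shows a -63.3 kcal/mol reaction energy at B3LYP-D3(BJ)/def2-SVP in the gas phase, in electronic energy, between the minima at the two ends of the path. The two sides differ by a -69.8 kcal/mol reaction energy at ωB97M-V/def2-TZVP//B3LYP-D3(BJ)/def2-SVP in the gas phase, in electronic energy, between the separate, relaxed molecules of the two sides. The blind forecast of -50.0 kcal/mol for the reaction energy in electronic energy between the separate, relaxed molecules of the two sides at ωB97M-V/def2-TZVP//B3LYP-D3(BJ)/def2-SVP in the gas phase was 19.8 kcal/mol too high.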